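`[CH2:2]=[S+:6][O-:3].C[C:9]#[C:5]c1cccc(C#N)c1`

Notes to self on this step. Two bonds to make, C2-C5 and O3-C9, and none drawn as breaking outright: `[CH2:2]=[S+:6][O-:3].C[C:9]#[C:5]c1cccc(C#N)c1>>C[C:9]1=[C:5](c2cccc(C#N)c2)[CH2:2][S:6][O:3]1`. As drawn, from left to right, this step is a 1,3-dipolar cycloaddition of a sulfine (a thiocarbonyl oxide) to an alkyne.

C2 is the methylene carbon, joined to S6, and S6 carries O3. On the alkyne, C9 bears the methyl group and C5 bears the ring with the cyano group. C2 ends up on C5 and O3 on C9, so the new ring of the product, `C[C:9]1=[C:5](c2cccc(C#N)c2)[CH2:2][S:6][O:3]1`, holds five atoms: C2, S6, O3, C9 and C5. C2-S6 drops to a single bond, and C5-C9 drops from a triple to a double bond. The formal charges on S6 and O3 are gone in the drawn product. At the saddle point the reacting atoms form a ring of five atoms.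

The saddle point and the minima on both sides were optimised at B3LYP-D3(BJ)/def2-SVP, and every other level here is a single point on those geometries. How high is the barrier? How far below the separated molecules does the product lie? And how far do those two numbers differ from one level to the next?

The level is B3LYP-D3(BJ)/def2-SVP in the gas phase and the energies are given in electronic energy, unless something else is named; a barrier is counted from the separated molecules. The step has to pass a barrier of 12.9 kcal/mol in electronic energy above the separated molecules at B3LYP-D3(BJ)/def2-SVP in the gas phase. For the whole step the calculation then has a reaction energy of -63.6 kcal/mol in electronic energy between the separate, relaxed molecules of the two sides at B3LYP-D3(BJ)/def2-SVP in the gas phase.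

Now the other levels, one functional after another, and within each functional one basis set after another. The next single point carries a barrier of 12.7 kcal/mol in electronic energy above the separated molecules at B3LYP-D3(BJ)/6-31G(d)//B3LYP-D3(BJ)/def2-SVP in the gas phase. Going from B3LYP-D3(BJ)/def2-SVP to B3LYP-D3(BJ)/6-31G(d)//B3LYP-D3(BJ)/def2-SVP, in electronic energy in the gas phase, moves the barrier, counted from the separated molecules, by 0.2 kcal/mol, which counts as about the same. For the two sides of the step, that single point has a reaction energy of -62.7 kcal/mol in electronic energy between the separate, relaxed molecules of the two sides at B3LYP-D3(BJ)/6-31G(d)//B3LYP-D3(BJ)/def2-SVP in the gas phase.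

A further basis set on the same functional brings a barrier of 20.1 kcal/mol in electronic energy above the separated molecules at B3LYP-D3(BJ)/def2-TZVP//B3LYP-D3(BJ)/def2-SVP in the gas phase. Going from B3LYP-D3(BJ)/def2-SVP to B3LYP-D3(BJ)/def2-TZVP//B3LYP-D3(BJ)/def2-SVP, in electronic energy in the gas phase, raises the barrier, counted from the separated molecules, by 7.2 kcal/mol. That single point also holds a reaction energy of -45.0 kcal/mol in electronic energy between the separate, relaxed molecules of the two sides at B3LYP-D3(BJ)/def2-TZVP//B3LYP-D3(BJ)/def2-SVP in the gas phase.

Now the second functional, on the same geometries. With the basis set of the geometry's own level, it gives a barrier of 17.7 kcal/mol in electronic energy above the separated molecules at ωB97X-D/def2-SVP//B3LYP-D3(BJ)/def2-SVP in the gas phase. Going from B3LYP-D3(BJ)/def2-SVP to ωB97X-D/def2-SVP//B3LYP-D3(BJ)/def2-SVP, in electronic energy in the gas phase, raises the barrier, counted from the separated molecules, by 4.8 kcal/mol. Alongside stands a reaction energy of -67.8 kcal/mol in electronic energy between the separate, relaxed molecules of the two sides at ωB97X-D/def2-SVP//B3LYP-D3(BJ)/def2-SVP in the gas phase.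

The remaining single point, with its own basis set, comes out at a barrier of 19.3 kcal/mol in electronic energy above the separated molecules at ωB97X-D/6-311+G(d,p)//B3LYP-D3(BJ)/def2-SVP in the gas phase. Going from B3LYP-D3(BJ)/def2-SVP to ωB97X-D/6-311+G(d,p)//B3LYP-D3(BJ)/def2-SVP, in electronic energy in the gas phase, raises the barrier, counted from the separated molecules, by 6.4 kcal/mol. The same single point closes these notes with a reaction energy of -60.0 kcal/mol in electronic energy between the separate, relaxed molecules of the two sides at ωB97X-D/6-311+G(d,p)//B3LYP-D3(BJ)/def2-SVP in the gas phase. Outside that comparison, ωB97M-V/def2-TZVP, which benchmarks usually find more accurate, gives this step a barrier of 22.6 kcal/mol and a reaction energy of -51.3 kcal/mol on the same geometries.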